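`COC(=O)[N-:3][N+:7](C)=[CH2:5].N#CC[C:4]#[CH:8]>>COC(=O)[N:3]1[N:7](C)[CH2:5][CH:8]=[C:4]1CC#N`

`COC(=O)[N-:3][N+:7](C)=[CH2:5].Brc1ccc([C:4]#[CH:8])cc1>>COC(=O)[N:3]1[N:7](C)[CH2:5][CH:8]=[C:4]1c1ccc(Br)cc1`

Taken from left to right as drawn, each of the two reactions is a 1,3-dipolar cycloaddition of an azomethine imine to an alkyne.

One group is swapped between the two: the cyanomethyl member has a cyanomethyl group on C4, and the 4-bromophenyl member has a 4-bromophenyl group there. The left-hand side of each reaction holds two molecules. Both members share the azomethine imine. In it, N3 carries the negative charge and the methoxycarbonyl group, while N7 carries the positive charge and a methyl group and is double-bonded to the methylene carbon C5. The partner is a terminal alkyne, with the hydrogen on C8 and the varied group on C4.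

The right-hand side holds one molecule with a five-membered ring. That ring runs N3, N7, C5, C8, C4 and back to N3. Two new bonds appear on the right-hand side, C5-C8 and N3-C4. C5-N7 drops to a single bond. C8-C4 is triple on the left and double on the right. The two formal charges are gone.

On both sides the varied group is bonded directly to C4, an atom whose bonds change. In the cyanomethyl member a methylene carbon makes that link, and the cyano group stands on this methylene, one atom away from C4. In the 4-bromophenyl member a carbon of the benzene ring makes the link, and the bromine stands at the ring position opposite that carbon.

What is compared throughout is the electronic reaction energy at B3LYP-D3(BJ)/def2-SVP; for both members the reaction energy is taken between the separate, relaxed molecules of the two sides, right-hand side less left-hand side; the structures of reactants and products were optimised once, in the gas phase, and both media use them; reaction energies are ranked with their signs, the more negative being the lower, and not ranked at 1.0 kcal/mol or less apart.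

In the gas phase the reaction energy of the cyanomethyl member is -72.5 kcal/mol and that of the 4-bromophenyl member -66.3 kcal/mol: a difference of 6.2 kcal/mol, and the cyanomethyl member lies lower.

The cyanomethyl member has a reaction energy of -68.4 kcal/mol in a conductor-like polarizable continuum model of toluene, the 4-bromophenyl member one of -63.4 kcal/mol; the difference comes to 5.0 kcal/mol, and the lower value belongs to the cyanomethyl member.

On paper, the 4-bromophenyl member's reaction forwards and the cyanomethyl member's backwards add up to an exchange, whose energy is the 4-bromophenyl member's reaction energy less the cyanomethyl member's.

From the gas phase to the conductor-like model of toluene, +4.1 kcal/mol is the shift of the cyanomethyl member's reaction energy and +2.9 kcal/mol that of the 4-bromophenyl member's; with its sign, the difference is +6.2 kcal/mol before and +5.0 kcal/mol after the change, 1.2 kcal/mol apart.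

The count for this class covers 263 pairs built from 257 reactions: one reaction energy shifts by 3.1 kcal/mol and a pair's difference by 0.3 kcal/mol (median sizes); in eight pairs out of ten the difference changes by 0.7 kcal/mol at most; ranking is possible in the gas phase for 197 pairs: in the conductor-like model of toluene the ranking comes out the same in 191, opposite in none, too close to call in 6; this pair is one of the pairs counted for the class.

Looking ahead to the next pair of this class, take the difference in the conductor-like model of toluene to be its value in the gas phase: within 0.7 kcal/mol of that value eight times out of ten; the lower member stays the lower in 191 of 197 pairs that can be ranked; single reaction energies are shifted at least twice as much, 3.1 kcal/mol against 0.3 kcal/mol in the median; whether the continuum model is right in itself, these counts do not say.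

Held against that rule, this pair's difference changes by 1.2 kcal/mol, outside the rule's 0.7 kcal/mol; the cyanomethyl member stays the lower member, in the gas phase and in the conductor-like model of toluene.

How often such an estimate holds was counted on some computed cases of the class; for further cases it may hold less often.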